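Two starting materials, four ways to put them together. The diene is `F/[CH:1]=[CH:7]/[CH:8]=[CH2:6]`, with fluorine on C1 and a bare methylene end at C6. The ketone is `CC(C)C(=O)[CH:9]=[CH2:4]`, with its carbonyl group on C9 and a bare methylene end at C4. Two new carbon-carbon bonds form between them and a ring of six atoms closes. What differs is which end meets which. In the meta pairing C6-C9 and C1-C4 form, as in the exo meta path: `F/[CH:1]=[CH:7]/[CH:8]=[CH2:6].CC(C)C(=O)[CH:9]=[CH2:4]>>CC(C)C(=O)[C@@H:9]1[CH2:6][CH:8]=[CH:7][C@@H:1](F)[CH2:4]1`. In the ortho pairing C6-C4 and C1-C9 form, as in the endo ortho path: `F/[CH:1]=[CH:7]/[CH:8]=[CH2:6].CC(C)C(=O)[CH:9]=[CH2:4]>>CC(C)C(=O)[C@@H:9]1[C@H:1](F)[CH:7]=[CH:8][CH2:6][CH2:4]1`. A meta product has C4 in the ring between the carbon carrying fluorine and the carbon carrying the carbonyl group; in an ortho product those two carbons are neighbours. Each pairing comes as endo and as exo, which gives four paths: exo meta, endo ortho, exo ortho and endo meta. On all four, C6-C8, C7-C1 and C9-C4 each drop to a single bond, and C8-C7 rises to a double bond.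

I want three answers before I think about making any of these products. How far have the new bonds come at each transition state? How high is each barrier? Does the pairing, or the choice of endo or exo, separate the paths?

At the transition state the reacting atoms form a ring of six atoms on all four paths. All four are s-cis: the oxygen of the carbonyl group stands on the same side of its bond to C9 as the double bond between C9 and C4. Bond orders are Wiberg bond orders in the IAO basis, at B3LYP-D3(BJ)/def2-SVP.

In the calculation, the exo meta path shows 2.47 Å for C6-C9 and 2.07 Å for C1-C4 at the transition state of the exo meta path, and on average the two forming bonds stand at 35% of their change in bond order. Each path also gets its barrier, and for those, here the level is ωB97M-V/def2-TZVP//B3LYP-D3(BJ)/def2-SVP in the gas phase, energies are told in electronic energy and a barrier is measured from the separated molecules, save where something else is named. The exo meta path has a 15.8 kcal/mol barrier in electronic energy above the separated molecules at ωB97M-V/def2-TZVP//B3LYP-D3(BJ)/def2-SVP in the gas phase on the exo meta path.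

The optimised structure on the endo ortho path has 2.06 Å for C6-C4 and 2.55 Å for C1-C9 at the transition state of the endo ortho path, and on average the two forming bonds stand at 33% of their change in bond order. This path has a 14.5 kcal/mol barrier in electronic energy above the separated molecules at ωB97M-V/def2-TZVP//B3LYP-D3(BJ)/def2-SVP in the gas phase on the endo ortho path.

The computed structure on the exo ortho path has 2.07 Å for C6-C4 and 2.52 Å for C1-C9 at the transition state of the exo ortho path, and on average the two forming bonds stand at 33% of their change in bond order. This path has a 14.9 kcal/mol barrier in electronic energy above the separated molecules at ωB97M-V/def2-TZVP//B3LYP-D3(BJ)/def2-SVP in the gas phase on the exo ortho path.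

That leaves the endo meta path, with 2.47 Å for C6-C9 and 2.08 Å for C1-C4 at the transition state of the endo meta path, and on average the two forming bonds stand at 34% of their change in bond order. This path has a 15.4 kcal/mol barrier in electronic energy above the separated molecules at ωB97M-V/def2-TZVP//B3LYP-D3(BJ)/def2-SVP in the gas phase on the endo meta path.

Now the two ortho paths side by side, endo against exo. The barrier in electronic energy above the separated molecules at ωB97M-V/def2-TZVP//B3LYP-D3(BJ)/def2-SVP in the gas phase of the endo ortho path and that of the exo ortho path lie 0.4 kcal/mol apart, which counts as about the same. The endo ortho path and the exo ortho path lie too close to name a winner. Next, one path from each pairing: the barrier in electronic energy above the separated molecules at ωB97M-V/def2-TZVP//B3LYP-D3(BJ)/def2-SVP in the gas phase on the exo meta path, 15.8 kcal/mol, is higher than that on the endo ortho path, 14.5 kcal/mol. The other two paths make a second such pair: the barrier in electronic energy above the separated molecules at ωB97M-V/def2-TZVP//B3LYP-D3(BJ)/def2-SVP in the gas phase on the endo meta path, 15.4 kcal/mol, and that on the exo ortho path, 14.9 kcal/mol, are about the same. Over the whole series the calculation comes to a range of 1.3 kcal/mol between the lowest and the highest value of the barrier in electronic energy above the separated molecules at ωB97M-V/def2-TZVP//B3LYP-D3(BJ)/def2-SVP in the gas phase in the series.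

What about the products themselves? The exo meta product `CC(C)C(=O)[C@@H]1CC=C[C@@H](F)C1` comes with a reaction energy of -49.1 kcal/mol in electronic energy between the separate, relaxed molecules of the two sides at ωB97M-V/def2-TZVP//B3LYP-D3(BJ)/def2-SVP in the gas phase on the exo meta path. The endo ortho product `CC(C)C(=O)[C@H]1CCC=C[C@H]1F` comes with a reaction energy of -47.7 kcal/mol in electronic energy between the separate, relaxed molecules of the two sides at ωB97M-V/def2-TZVP//B3LYP-D3(BJ)/def2-SVP in the gas phase on the endo ortho path. The exo ortho product `CC(C)C(=O)[C@@H]1CCC=C[C@H]1F` comes with a reaction energy of -48.9 kcal/mol in electronic energy between the separate, relaxed molecules of the two sides at ωB97M-V/def2-TZVP//B3LYP-D3(BJ)/def2-SVP in the gas phase on the exo ortho path. The endo meta product `CC(C)C(=O)[C@@H]1CC=C[C@H](F)C1` comes with a reaction energy of -48.0 kcal/mol in electronic energy between the separate, relaxed molecules of the two sides at ωB97M-V/def2-TZVP//B3LYP-D3(BJ)/def2-SVP in the gas phase on the endo meta path.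

Back to the transition states, and where each one stands along its path. The transition state is early in all four paths. Which new bond has come further on each path? For the ortho pairing, at the transition state of the endo ortho path, C6-C4 is further along than C1-C9, and at the transition state of the exo ortho path, C1-C9 is less advanced than C6-C4. For the meta pairing, at the transition state of the exo meta path, C1-C4 is further along than C6-C9, and at the transition state of the endo meta path, C6-C9 is less advanced than C1-C4. How evenly are the two new bonds being made on each path? In rising order of the synchronicity at the transition state: the endo ortho path, 0.63; the exo ortho path, 0.69; the endo meta path, 0.75, and the exo meta path, 0.77, about the same.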